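Notes on one step, reading the groups off `C[C:3](C)=[N+:2]=[N-:8].CCCC[C:4]#[CH:5]>>CCCC[C:4]1=[CH:5][N:8]=[N:2][C:3]1(C)C`: C3 carries two methyl groups and is doubly bound to N2, with N8 at the end of the chain. C4 carries the butyl chain. C5 is the alkyne end and carries one hydrogen. The reactant has a formal plus on N2 and a formal minus on N8, and the product has neither.

The step drawn here, read from left to right, is a 1,3-dipolar cycloaddition of a diazo compound to an alkyne.

From the drawing, two bonds form: C3-C4 and N8-C5. They close a five-membered ring of C3, C4, C5, N8 and N2. C3-N2 drops to a single bond, and C4-C5 goes from a triple to a double bond.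

The forecaster judged the unactivated alkyne a poor partner for the dipole. It reasoned that the two methyl groups on C3 would get in the way of the new carbon-carbon bond. It thought those methyl groups would raise the dipole's highest occupied orbital and partly make up for that. The butyl group on C4 was thought to be weakly donating and mildly in the way. From all this one would expect a barrier above that of activated partners.

For the overall energy, the forecaster reasoned that two strong sigma bonds would be paid for with one carbon-carbon pi bond and one carbon-nitrogen pi bond. It argued that the ring would gain stabilization despite the quaternary C3. It expected a strongly exothermic step.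

How high is the climb, then? That number needs its convention: unless something else is named, an energy here is an electronic energy at ωB97M-V/def2-TZVP on geometries from B3LYP-D3(BJ)/def2-SVP in the gas phase and a barrier is counted from the separated molecules. The saddle point comes with a barrier of 14.3 kcal/mol at ωB97M-V/def2-TZVP//B3LYP-D3(BJ)/def2-SVP in the gas phase, in electronic energy, above the separated molecules. As to that climb, the blind forecast of 21.0 kcal/mol for the barrier in electronic energy above the separated molecules at ωB97M-V/def2-TZVP//B3LYP-D3(BJ)/def2-SVP in the gas phase turned out 6.7 kcal/mol too high.

Now keep the geometries and swap the level: the barrier in electronic energy above the separated molecules in the gas phase, always with the saddle point and the minima on both sides as optimised at B3LYP-D3(BJ)/def2-SVP, comes to 11.6 kcal/mol at B3LYP-D3(BJ)/def2-SVP, 14.2 kcal/mol at M06-2X/6-311+G(d,p), 11.1 kcal/mol at PBE0-D3(BJ)/def2-SVP, 16.3 kcal/mol at ωB97X-D/def2-TZVP and 14.3 kcal/mol at ωB97M-V/def2-TZVP. Set against the geometry's own level, the three shifts go one at a time. For the Minnesota functional, from B3LYP-D3(BJ)/def2-SVP to M06-2X/6-311+G(d,p)//B3LYP-D3(BJ)/def2-SVP the barrier, counted from the separated molecules, rises by 2.6 kcal/mol; both barriers are in electronic energy in the gas phase. Next in these notes, from B3LYP-D3(BJ)/def2-SVP to PBE0-D3(BJ)/def2-SVP//B3LYP-D3(BJ)/def2-SVP the barrier, counted from the separated molecules, moves by 0.5 kcal/mol: the two values count as about the same; both barriers are in electronic energy in the gas phase. And for the last of the three, from B3LYP-D3(BJ)/def2-SVP to ωB97X-D/def2-TZVP//B3LYP-D3(BJ)/def2-SVP the barrier, counted from the separated molecules, rises by 4.7 kcal/mol; both barriers are in electronic energy in the gas phase.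

That leaves the place the step leads to. The path ends with a -56.9 kcal/mol reaction energy at ωB97M-V/def2-TZVP//B3LYP-D3(BJ)/def2-SVP in the gas phase, in electronic energy, between the minima at the two ends of the path. The geometry's own level gives a -52.1 kcal/mol reaction energy at B3LYP-D3(BJ)/def2-SVP in the gas phase, in electronic energy, between the minima at the two ends of the path. The calculation also has a -59.8 kcal/mol reaction energy at ωB97M-V/def2-TZVP//B3LYP-D3(BJ)/def2-SVP in the gas phase, in electronic energy, between the separate, relaxed molecules of the two sides. The blind forecast of -46.0 kcal/mol for the reaction energy in electronic energy between the separate, relaxed molecules of the two sides at ωB97M-V/def2-TZVP//B3LYP-D3(BJ)/def2-SVP in the gas phase turned out 13.8 kcal/mol too high.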